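`[CH2:3]1[CH2:1][CH:7]([CH2:6][CH2:4][CH2:2]1)[N:5](C1NCCN=1)c1c(cccc1Br)Br`

Start with what hangs off the ring: N5 carries a dibromophenyl ring, with bromines on both carbons flanking the attachment point, plus a cyclic amidine ring, and N5 also bonds to C7. Here is the whole molecule: `[CH2:3]1[CH2:1][CH:7]([CH2:6][CH2:4][CH2:2]1)[N:5](C1NCCN=1)c1c(cccc1Br)Br`

The moving part is the saturated carbocycle C7-C1-C3-C2-C4-C6, with the bond C6-C7 finishing the loop, and N5 rides along on C7. The step is a cyclohexane ring leaving its chair. The aryl ring and the amidine ring just come along for the trip. The origin of both geometries and energies is OrbMol v2 (a neural network potential).

The forecaster began from the plain saturated ring, taking the unsubstituted parent's route from chair through a half-chair-like crest to a twist-boat as the baseline. The crest, in that view, came from forcing several ring bonds toward eclipsing, and the end energy from leftover torsional strain and flagpole-like contacts. N5 was the only substituent and very bulky, with the dibromophenyl ring held roughly perpendicular by its ortho bromines and the amidine ring beside it, pressing on C1 and C6 and their hydrogens in the starting chair. In the twist-boat, the forecaster reasoned, the changed torsions around C7 could ease some of that gauche crowding and stabilise the end form a little. The crest was expected to stay near the parent value, since the distortion probably sat on the far side of the ring, around C3, C2 and C4, leaving the substituent largely undisturbed. Attractive dispersion between ring hydrogens and bromines was taken as largely retained throughout. The commitment was a barrier just under the parent value and an end form slightly below the parent's.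

Now the calculation. A chair lies at the start and a twist-boat at the end. In the chair, N5 on C7 is equatorial. In the chair the ring's puckering amplitude is 0.58 Å, at the top of the barrier 0.60 Å, in the twist-boat 0.80 Å. Barriers start from the starting form, in gas-phase electronic energy. The path crosses a saddle point 11.0 kcal/mol above the start. The path was followed from a single initial conformer. The step ends 5.5 kcal/mol above its start. From the twist-boat, the path faces a barrier of 5.5 kcal/mol for the way back. The potential was fitted to ωB97M-V with def2-TZVPD.

Scorecard time for the forecast. The guess for the barrier, 10.3 kcal/mol, proved 0.7 kcal/mol too low. The forecast of 5.5 kcal/mol for the end minus the start met the computed value. The step stops short of the opposite chair, which was not calculated.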